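`C=C(C)[C@@H]1CC[C@H](C)[C@@H](CCC(C)=O)[C:5](=[O:1])C1.[RuH:4]1<-2<-3<-4<-5<-6(<-[cH]7[cH]6[cH]5[cH]2[cH]4[cH]37)<-[NH2:6]CC[N]1S(=O)(=O)c1ccc(C)cc1`

A: Here are a cycloheptanone, with its ketone carbon C5 and oxygen O1, and a ruthenium hydride: `C=C(C)[C@@H]1CC[C@H](C)[C@@H](CCC(C)=O)[C:5](=[O:1])C1.[RuH:4]1<-2<-3<-4<-5<-6(<-[cH]7[cH]6[cH]5[cH]2[cH]4[cH]37)<-[NH2:6]CC[N]1S(=O)(=O)c1ccc(C)cc1>>C=C(C)[C@@H]1CC[C@H](C)[C@@H](CCC(C)=O)[C@@H:5]([OH:1])C1.[Ru:4]<-1<-2<-3<-4<-56([NH:6]CC[N]6S(=O)(c6ccc(C)cc6)=O)<-[cH]6[cH]5[cH]4[cH]1[cH]3[cH]62`. Which bonds change?

B: In the drawing C5-H4 and O1-H6 form while Ru4-H4 and N6-H6 break. What happens here is a transfer of two hydrogens, one from ruthenium and one from nitrogen, to a carbonyl group.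

A: What sits on the metal?

B: In the starting complex Ru4 holds benzene and a tosylated ethylenediamine. H4 sits on Ru4, and H6 sits on N6, which is bonded to Ru4. Energies and structures were taken from OrbMol v2, which is a neural network potential.

A: And the partners?

B: The two molecules make up a single complex at the start and at the end. The seven-membered ring also carries an isopropenyl group, a methyl group and a chain ending in a second ketone.

A: The forecaster was given the structures, the type of step, the method and a remark on the start, and no number. The forecaster judged that the hydride on Ru4 and the acidic proton on N6 formed a ready pair, with O1 held to H6 outside the metal's coordination sphere. It reasoned that the tosyl group weakened the hydride donor a little yet stabilised the unsaturated product. It expected a concerted but uneven step, with the hydride reaching C5 first and the proton lagging behind. It judged that the ordinary unconjugated ketone, the branched neighbouring ring carbon and the stretching of the starting hydrogen bond all added to the barrier, while the proton's growing attraction to O1 helped a great deal, and it settled on a modest barrier. It reasoned that the new carbon-hydrogen and oxygen-hydrogen bonds were offset by a metal left unsaturated, and it called the step mildly uphill. It expected H4 to stay relatively nearer the metal at the saddle point, with Ru4-H4 only modestly stretched and C5-H4 well beyond its final length.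

B: What did the calculation find for the hydride?

A: C5-H4 is 1.28 Å at the saddle point, and Ru4-H4 comes to 1.89 Å at the saddle point.

B: And for the proton?

A: O1-H6 stands at 1.29 Å in the transition structure, and N6-H6 stands at 1.20 Å at the transition state. At the saddle point the hydride lies nearer to carbon than to the metal but still bridges both, and the proton is on the move.

B: What of the atoms around them?

A: The angle Ru4-H4-C5 is 145° in the transition state, and the angle N6-H6-O1 measures 165° in the transition structure. O1-C5 is 1.32 Å in the transition structure, and at the saddle point Ru4-N6 stands at 2.09 Å.

B: How did the forecast fare on the hydride?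

A: The forecast of 1.58 Å for C5-H4 at the saddle point lay 0.30 Å too long, and the forecast of 1.74 Å for Ru4-H4 in the transition structure was 0.15 Å too short.

B: Are there lengths for the two minima?

A: No bond lengths are given for the start and the end, as too few were checked.

B: On to the energies.

A: OrbMol v2 imitates ωB97M-V/def2-TZVPD, and a small network taught at this level on like steps corrected its electronic energies. The electronic energies include no zero-point energy, and a hydrogen moves in this step. Barriers count from the starting minimum, in gas-phase electronic energy. The step faces a 25.4 kcal/mol barrier. The start is one located arrangement of the partners, in one conformer, which need not be the lowest. The guess of 11.0 kcal/mol for the barrier proved 14.4 kcal/mol too low.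

B: And the end of the step?

A: The second minimum sits 11.5 kcal/mol above the first. The calculation gives 13.9 kcal/mol for the reverse step. On end minus start the forecaster named 4.0 kcal/mol, which is 7.5 kcal/mol too low.

B: Is this one single passage?

A: A stop on the way, at an ion pair in which only the hydride has moved, is not ruled out by this method, and it would mean a second saddle point.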